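`CCC[C:4]1(CCC)[N:5]=[N:2][CH2:1][S:6]1`

Two bonds have to break in this step, C1-N2 and N5-C4, and you can find both in the drawing: `CCC[C:4]1(CCC)[N:5]=[N:2][CH2:1][S:6]1>>CCC[C-:4](CCC)[S+:6]=[CH2:1].[N:5]#[N:2]`. As drawn, from left to right, this step is a loss of dinitrogen from a 2,5-dihydro-1,3,4-thiadiazole to a reactive thiocarbonyl ylide, which goes on to a thiirane in the Barton-Kellogg olefination.

What do you have on the left? One molecule, `CCC[C:4]1(CCC)[N:5]=[N:2][CH2:1][S:6]1`, a five-membered ring made up of C1, N2, N5, C4 and S6. Inside that ring, N2 and N5 share a double bond. C1 is a methylene carbon, and C4 carries two propyl groups. Both bonds that break run from a ring carbon to a nitrogen, one at each end of the N2-N5 unit.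

And on the right? Two molecules. One is `[N:5]#[N:2]`, dinitrogen, built from N2 and N5 alone. The other is `[CH2:1]=[S+:6][C-:4](CCC)CCC`, the thiocarbonyl ylide, an open chain that holds C1, S6 and C4.

Does any new pair of atoms become bonded? No, the product side joins only atoms that were already neighbours in the ring. What changes between those neighbours? C1-S6 rises to a double bond. N2-N5 rises to a triple bond.

Where do formal charges appear? The ring carries none. In the ylide, S6 bears a positive formal charge and C4 a negative one, and the two propyl groups stand on that negative carbon.

The level is B3LYP-D3(BJ)/def2-SVP in the gas phase, for geometries and harmonic frequencies too; in this class one molecule becomes two; a reaction energy here is the product side's energy less the reactant side's, taken between the separate, relaxed molecules of the two sides; free energies are for ideal gases at 298.15 K, each species at 1 atm. This step's reaction energy is 13.9 kcal/mol in electronic energy and -2.0 kcal/mol in free energy: a correction of -15.9 kcal/mol. One molecule ends as two, so vibration has turned into free motion: the entropy term alone comes to -12.5 kcal/mol; beside the entropy term stands -3.4 kcal/mol of zero-point energy and thermal enthalpy. Taking every class together, over 8,144 computed steps in which one molecule becomes two, none larger than 24 non-hydrogen atoms, the median of the corrections is -15.1 kcal/mol and four in five fall between -17.1 kcal/mol and -13.3 kcal/mol; so a step of no known class is estimated by its electronic reaction energy less 15.1 kcal/mol, with 2.0 kcal/mol as the margin. That margin comes from the steps counted, most of which lose a small molecule, and does not hold for every class: many steps that split a molecule take off about 18 kcal/mol. Within the class, over 31 counted steps, the correction has its median at -15.2 kcal/mol; -16.4 kcal/mol to -14.6 kcal/mol holds four of five; the step told here stands inside that range. With the class known, take 15.2 kcal/mol off a further step's electronic reaction energy to get the one in free energy, with a margin of 1.2 kcal/mol (how far that range reaches from its median); it is the correction's spread that the margin measures: how accurate the reaction energy is at this level is another matter. On this step, by the count of molecules alone, 13.9 kcal/mol less 15.1 kcal/mol gives -1.2 kcal/mol, 0.8 kcal/mol from the computed -2.0 kcal/mol: inside the count's margin of 2.0 kcal/mol. With the class known, 13.9 kcal/mol less 15.2 kcal/mol comes to -1.3 kcal/mol, which leaves 0.7 kcal/mol to the computed -2.0 kcal/mol, inside the class's margin of 1.2 kcal/mol; here the class's rule comes nearer. With the geometries unchanged, a better level, ωB97M-V/def2-TZVP, gives this step an electronic reaction energy of +8.0 kcal/mol.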